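Question: how does the barrier of the fragmentation of `C[C:9](=[O:3])C[CH2:7][C:6](C)(C)[NH2:5]` into `CC(C)=N` and `CC1(O)CC1` come out at each of three levels of theory applied to one set of optimised structures?

Two bonds form, C7-C9 and O3-H5, and two bonds break, C6-C7 and N5-H5. In the drawn structures, C6-N5 rises to a double bond and C9-O3 drops to a single bond. The labelled reaction is `C[C:9](C[CH2:7][C:6](C)(C)[NH2:5])=[O:3]>>C[C:6](C)=[NH:5].C[C:9]1([OH:3])C[CH2:7]1`. In the reactant, the amine nitrogen N5 sits on C6, which carries two methyl groups, and a chain of two methylene groups links C6 to the ketone carbon C9. H5 passes from N5 to the carbonyl oxygen O3. C7 leaves C6 and binds to C9, so a three-membered carbon ring closes in the alcohol, and C6 is left in the imine. At the saddle point the reacting atoms form a ring of six atoms.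

What does this exchange of bonds cost, and where does the product side lie? One convention comes ahead of the energies: what follows is electronic energy at B3LYP-D3(BJ)/def2-SVP in the gas phase wherever nothing else is named, with each barrier counted from the minimum at the reactant end of the path. For the step, the geometry's own level yields a barrier in electronic energy above the minimum at the reactant end of the path at B3LYP-D3(BJ)/def2-SVP in the gas phase that comes to 63.1 kcal/mol. The product end of the path stands at a 27.9 kcal/mol reaction energy in electronic energy between the minima at the two ends of the path at B3LYP-D3(BJ)/def2-SVP in the gas phase.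

What does a single point with the dispersion term left out give? The answer is a barrier in electronic energy above the minimum at the reactant end of the path at B3LYP/def2-SVP//B3LYP-D3(BJ)/def2-SVP in the gas phase that comes to 63.1 kcal/mol. As for the shift, set against B3LYP-D3(BJ)/def2-SVP, B3LYP/def2-SVP//B3LYP-D3(BJ)/def2-SVP moves the barrier, counted from the minimum at the reactant end of the path, by 0.0 kcal/mol, which counts as about the same, both in electronic energy in the gas phase. For the two ends of the path this level has a 23.8 kcal/mol reaction energy in electronic energy between the minima at the two ends of the path at B3LYP/def2-SVP//B3LYP-D3(BJ)/def2-SVP in the gas phase.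

The remaining level differs in functional and in basis set. Its single points lead to a barrier in electronic energy above the minimum at the reactant end of the path at ωB97M-V/def2-TZVP//B3LYP-D3(BJ)/def2-SVP in the gas phase that comes to 69.6 kcal/mol. Here the calculation finds a 27.9 kcal/mol reaction energy in electronic energy between the minima at the two ends of the path at ωB97M-V/def2-TZVP//B3LYP-D3(BJ)/def2-SVP in the gas phase. For the barrier, set against B3LYP-D3(BJ)/def2-SVP, ωB97M-V/def2-TZVP//B3LYP-D3(BJ)/def2-SVP raises the barrier, counted from the minimum at the reactant end of the path, by 6.5 kcal/mol, both in electronic energy in the gas phase.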